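Begin at the reactant end of the path, where every bond stands as drawn. One partner is the azide anion `[N-:8]=[N+:6]=[N-:4]`, a chain of three nitrogens, N8, N6 and N4, with one negative charge overall. The other is the sulfonium cation `CC(C)[CH2:7][S+:9](C)C`: S9 carries the positive charge and three carbons, two methyl groups and the methylene carbon C7, and C7 leads on to a branched isopropyl end.

Written out, the reaction is `[N-:8]=[N+:6]=[N-:4].CC(C)[CH2:7][S+:9](C)C>>CC(C)[CH2:7][N:8]=[N+:6]=[N-:4].C[S:9]C`. As drawn, from left to right, this step is a bimolecular nucleophilic substitution at an onium salt by an anion.

For anyone planning this as a way to make an alkyl azide, the drawing already settles which bonds are at stake. N8-C7 forms: an end nitrogen of the azide goes onto the methylene carbon. C7-S9 breaks, and S9 goes off with its two methyl groups as `CSC`, while the carbon chain ends up in `CC(C)[CH2:7][N:8]=[N+:6]=[N-:4]`. N6 and N4 stay attached to N8 throughout. Count the formal charges: an anion and a cation on the left, two neutral molecules on the right. What the drawing leaves open is where the transition state lies and what the climb to it costs.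

To put numbers on that, the setting has to be named: the setting, unless another is named: electronic energy, B3LYP-D3(BJ)/ma-def2-SVP (with p functions on hydrogen), a conductor-like polarizable continuum model of acetonitrile, with a barrier measured from the complex of the two partners; the geometries were optimised in that medium too. For the bonds, charges are IAO charges and bond orders are Wiberg bond orders in the IAO basis.

The two bonds to watch are N8-C7 and C7-S9. Once 23% of the stretch of the path in which the bonds change lies behind, the electronic energy at B3LYP-D3(BJ)/ma-def2-SVP (with p functions on hydrogen) in a conductor-like polarizable continuum model of acetonitrile has come to 16.8 kcal/mol above the complex of the two partners; N8-C7 measures 2.45 Å (bond order 0.10), C7-S9 measures 2.22 Å (0.70).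

Where does the transition state lie? The transition state comes at 48% of the stretch of the path in which the bonds change.

What do N8-C7 and C7-S9 measure at that place? Once 48% of the stretch of the path in which the bonds change lies behind, the electronic energy at B3LYP-D3(BJ)/ma-def2-SVP (with p functions on hydrogen) in a conductor-like polarizable continuum model of acetonitrile has come to 21.9 kcal/mol above the complex of the two partners; N8-C7 measures 2.18 Å (bond order 0.31), C7-S9 measures 2.47 Å (0.40).

And how far have the two bonds changed there? The two forming and breaking bonds have made 45% of their change in bond order at the transition state, on average: by that measure (under 40% early, over 60% late) it is central; where it lies on the way, in per cent of the stretch, is another measure.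

How high does the transition state stand? The calculation gives a barrier of 21.9 kcal/mol above the complex of the two partners, in electronic energy at B3LYP-D3(BJ)/ma-def2-SVP (with p functions on hydrogen) in a conductor-like polarizable continuum model of acetonitrile. Beside it stands a barrier of 26.7 kcal/mol above the complex of the two partners, in electronic energy at ωB97M-V/def2-TZVP//B3LYP-D3(BJ)/ma-def2-SVP (with p functions on hydrogen) in a conductor-like polarizable continuum model of acetonitrile. The path has a single stage.

The same two bonds, N8-C7 and C7-S9, are the ones to read on the other side of the transition state. Once 73% of the stretch of the path in which the bonds change lies behind, the electronic energy at B3LYP-D3(BJ)/ma-def2-SVP (with p functions on hydrogen) in a conductor-like polarizable continuum model of acetonitrile has come to 16.0 kcal/mol above the complex of the two partners; N8-C7 measures 1.88 Å (bond order 0.61), C7-S9 measures 2.70 Å (0.14).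

From the point at 73% of that stretch the energy has 27.2 kcal/mol yet to fall to the minimum at the product end of the path. The calculation arrives at a reaction energy that comes to -11.2 kcal/mol between the minima at the two ends of the path, in electronic energy at B3LYP-D3(BJ)/ma-def2-SVP (with p functions on hydrogen) in a conductor-like polarizable continuum model of acetonitrile.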